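Which bonds change when this selenoxide rearranges, and what margin should I keep on the barrier of a further reaction like it?

Start with the groups on and next to the reacting atoms, in the reaction as drawn: `C[Se@@:2]([CH2:3][C:8](c1ccc(F)cc1)=[CH2:4])=[O:6]>>C[Se:2][O:6][CH2:4][C:8](c1ccc(F)cc1)=[CH2:3]`.

The step drawn here, read from left to right, is a [2,3]-sigmatropic rearrangement of an allylic sulfoxide or selenoxide (the Mislow-Evans type).

Take the left side atom by atom. Se2 carries three groups: a methyl group, the oxygen O6 through a double bond, and the methylene carbon C3. The drawing puts no formal charge on Se2 or on O6, and it gives selenium a defined configuration. The methyl group stands outside the reacting atoms and stays on selenium on both sides of the arrow. C3 joins selenium to C8, the middle carbon of the allyl unit. C8 bears a para-fluorophenyl group, and a double bond joins it to C4, a terminal methylene carbon with two hydrogens. The reacting atoms therefore make a chain that runs O6, Se2, C3, C8, C4. Its two ends, O6 and C4, share no bond on the left side.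

Now for the changes, one at a time. One bond forms: C4-O6, which joins the two ends of that chain. One bond breaks: C3-Se2. Three further bonds change their order. C8-C3 rises to a double bond. C4-C8 drops to a single bond. Se2-O6 drops to a single bond. At the saddle point the reacting atoms form a ring of five atoms: Se2, C3, C8, C4 and O6.

What is new in the product is an oxygen bridge from selenium to C4, and a terminal methylene at C3. Selenium now bears two groups, the methyl group and O6, and the drawing gives it no configuration. The para-fluorophenyl group remains on C8, and no hydrogen changes its carbon.

In this class one molecule passes through the saddle point; level, geometries and harmonic frequencies: B3LYP-D3(BJ)/def2-SVP, gas phase; both barriers count from the reactant at its lowest located minimum. The energy that vibrations keep at absolute zero, the zero-point energy, differs between starting point and saddle point: that difference is added. This reaction's barrier: 8.5 kcal/mol in electronic energy, 8.1 kcal/mol with zero-point energy; the correction is -0.4 kcal/mol. 114 reactions counted for the class: a median correction of -0.7 kcal/mol, four in five between -1.0 kcal/mol and -0.5 kcal/mol. For a further reaction of the class: its electronic barrier less 0.7 kcal/mol, margin 0.3 kcal/mol: enough in at least four of five counted reactions. 8.5 kcal/mol less 0.7 kcal/mol leaves 7.8 kcal/mol; computed: 8.1 kcal/mol; the gap, 0.3 kcal/mol, lies inside the margin.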